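`C[Si](C)(C)[N:3]=[N+:5]=[N-:1].C/[CH:2]=[CH:7]/C=O>>C[Si](C)(C)[N:3]1[N:5]=[N:1][C@@H:2](C)[C@@H:7]1C=O`

`C[N:3]=[N+:5]=[N-:1].C/[CH:2]=[CH:7]/C=O>>C[N:3]1[N:5]=[N:1][C@H:2](C)[C@H:7]1C=O`

Each of the two reactions drawn here, read from left to right, is a 1,3-dipolar cycloaddition of an azide to an alkene.

The trimethylsilyl member and the methyl member share one alkene partner, an aldehyde of four carbons in which C2 and C7 are joined by a double bond drawn trans: C2 carries a methyl group and C7 carries the aldehyde group. The other partner in each member is an organic azide, a chain of three nitrogen atoms, with N3 as the substituted end, N5 in the middle with a formal positive charge and N1 as the unsubstituted end with a formal negative charge. Two bonds form in both members, N3-C7 and N1-C2, and no bond breaks. N3-N5 drops to a single bond, and C7-C2 drops to a single bond. The one group that is changed stands on N3: a trimethylsilyl group, bonded through silicon, in the trimethylsilyl member, and a methyl group in the methyl member. It sits directly on an atom that takes on a new bond. The products are rings of five atoms, N3, N5, N1, C2 and C7, with a double bond between N5 and N1, the methyl group on C2 and the aldehyde group on C7; both ring carbons are stereocentres as drawn.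

At 1.0 kcal/mol or less a gap counts as too close to call; either member's barrier starts from the separated molecules; the barriers are told in electronic energy, in the gas phase; the geometries come from B3LYP-D3(BJ)/def2-SVP for both levels.

The trimethylsilyl member comes to a barrier of 23.1 kcal/mol at B3LYP/def2-SVP, the methyl member to one of 20.3 kcal/mol; between the two lies a gap of 2.8 kcal/mol, the methyl member being the lower.

At B3LYP-D3(BJ)/def2-SVP one finds a barrier of 14.1 kcal/mol for the trimethylsilyl member and of 13.3 kcal/mol for the methyl member; at 0.8 kcal/mol apart the two are too close to call.

With the change of level the trimethylsilyl member's barrier moves by -9.0 kcal/mol and the methyl member's by -7.0 kcal/mol; the methyl member's barrier less the trimethylsilyl member's makes a gap of -2.8 kcal/mol before the change and of -0.8 kcal/mol after, a move of 2.0 kcal/mol.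

Over 490 counted pairs, made of 505 reactions of this class, a gap moves by 0.6 kcal/mol in the median where a barrier moves by 7.5 kcal/mol (sizes alone), and by 1.3 kcal/mol or less in eight pairs of ten; 267 of the pairs have a gap that is called at B3LYP/def2-SVP: at B3LYP-D3(BJ)/def2-SVP the order is kept in 218 of these, turned round in 1 and too close to call in 48; this pair is one of those counted.

Turning to a further pair of the class, the gap at B3LYP/def2-SVP stands for the gap at B3LYP-D3(BJ)/def2-SVP, give or take 1.3 kcal/mol in eight cases of ten; the barriers themselves move at least twice as far: 7.5 kcal/mol in the median against 0.6 kcal/mol; these numbers leave aside how near either level comes to the truth.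

For this pair the gap's move is 2.0 kcal/mol: beyond the 1.3 kcal/mol of eight in ten; and the order that is called at B3LYP/def2-SVP cannot be called at B3LYP-D3(BJ)/def2-SVP.

How often such an estimate holds was counted on some computed cases of the class; for further cases it may hold less often.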